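`COC(OC)[N+:2]([B-:4](Cl)(Cl)[CH2:6][CH:5]=[CH2:9])=[CH2:8]>>COC(OC)[N:2]([B:4](Cl)Cl)[CH2:8][CH2:9][CH:5]=[CH2:6]`

`CC(C)(C)[N+:2]([B-:4](Cl)(Cl)[CH2:6][CH:5]=[CH2:9])=[CH2:8]>>CC(C)(C)[N:2]([B:4](Cl)Cl)[CH2:8][CH2:9][CH:5]=[CH2:6]`

One class holds both reactions shown: taken from left to right as drawn, either one is a transfer of the allyl group from boron to the imine carbon within the adduct of an allylborane with an imine, over a ring of six, giving an aminoborane.

One thing separates the two structures: the group on N2, which is a dimethoxymethyl group in the dimethoxymethyl member and a tert-butyl group in the tert-butyl member. The left-hand side of each reaction is one molecule, the adduct. Its N2 carries a formal plus charge and a double bond to the methylene carbon C8. Its B4 carries a formal minus charge, two chlorines and an allyl chain attached through C6, with the chain's double bond between C5 and C9. The right-hand side is also one molecule, with both formal charges gone. In both members, C9-C8 forms and C6-B4 breaks. C9-C5 drops to a single bond, C5-C6 rises to a double bond, and N2-C8 drops to a single bond. The right-hand side therefore has a chain of C8, C9, C5 and C6 on N2, ending in an alkene. The changed group stands directly on N2 on both sides, and N2 is an atom whose bonds change. The group's central carbon bears two methoxy groups and a hydrogen in the dimethoxymethyl member and three methyl groups in the tert-butyl member. That carbon is bonded to N2 and lies two bonds from C8 and two from B4.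

The same structures, optimised at B3LYP-D3(BJ)/def2-SVP, are used for both kinds of energy, and the harmonic frequencies come from that level; the level B3LYP-D3(BJ)/def2-SVP and the gas phase are common to the four reaction energies; a reaction energy is, for both members, the difference between the reactant and the product, each at its lowest located minimum, left-hand side subtracted from right-hand side; two reaction energies within 1.0 kcal/mol of each other are too close to call; otherwise the more negative one is named as the lower; free energy is meant at 298.15 K, with each molecule as an ideal gas at 1 atm.

In electronic energy the dimethoxymethyl member shows a reaction energy of -22.6 kcal/mol, the tert-butyl member one of -17.8 kcal/mol; the difference comes to 4.8 kcal/mol, and the lower value belongs to the dimethoxymethyl member.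

The reaction energies in free energy are -21.9 kcal/mol (the dimethoxymethyl member) and -17.0 kcal/mol (the tert-butyl member); the two differ by 4.9 kcal/mol, with the dimethoxymethyl member the lower.

Run the tert-butyl member's reaction forwards and the dimethoxymethyl member's backwards, on paper: the energy of that exchange is the tert-butyl member's reaction energy less the dimethoxymethyl member's.

As the kind of energy changes, the dimethoxymethyl member's reaction energy shifts by +0.7 kcal/mol, the tert-butyl member's by +0.8 kcal/mol; the difference between the two changes by 0.1 kcal/mol, from +4.8 kcal/mol to +4.9 kcal/mol.

In this class, where 182 pairs of 134 reactions are counted, by size, reaction energies shift by 1.7 kcal/mol in the median and differences change by 0.5 kcal/mol; eight in ten differences change by no more than 0.9 kcal/mol; 102 pairs can be ranked in electronic energy, and in free energy the ranking is unchanged in 87, reversed in none and lost, as too close, in 15; this pair is one of the pairs counted for the class.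

On a further pair from this class, the difference in free energy can be put equal to the one in electronic energy, a rule that is off by 0.9 kcal/mol or less eight times out of ten; the lower member stays the lower in 87 of 102 pairs that can be ranked; single reaction energies are shifted at least twice as much, 1.7 kcal/mol against 0.5 kcal/mol in the median; agreement between the two settings is counted; the accuracy of the harmonic treatment is a separate matter.

This pair: a change of 0.1 kcal/mol in the difference, within the 0.9 kcal/mol that covers eight pairs in ten; in electronic energy as in free energy, the lower reaction energy belongs to the dimethoxymethyl member.

How often such an estimate holds was counted on some computed cases of the class; for further cases it may hold less often.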